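The groups at the reacting atoms can be read from the reaction as drawn, `COc1cccc([C@@H:7]([CH:4]=[CH2:9])[O:1][C:5](C(Cl)(Cl)Cl)=[NH:2])c1>>COc1cccc(/[CH:7]=[CH:4]/[CH2:9][NH:2][C:5](C(Cl)(Cl)Cl)=[O:1])c1`. As drawn, from left to right, this step is a [3,3]-sigmatropic rearrangement of an allylic imidate to an amide (the Overman type). In the reactant, C7 is a stereocentre with four different substituents: a hydrogen, the oxygen O1, a benzene ring with a methoxy group meta to the point of attachment, and a vinyl group whose inner carbon is C4 and whose terminal methylene is C9. C4 stands between C7 and C9, so the allylic unit runs C7, C4, C9, with O1 on its C7 terminus. O1 links C7 to the imidate carbon C5. C5 carries a trichloromethyl group and is doubly bonded to N2, and N2 bears one hydrogen. The six labelled atoms make an open chain, N2, C5, O1, C7, C4, C9, with a double bond at each end. The methoxy group and the three chlorines lie outside this chain, and no drawn bond to them changes. N2-C9 forms between the two ends of the chain, and O1-C7 breaks at its middle. The other four bonds change order. C5-O1 rises to a double bond and N2-C5 drops to a single bond. C7-C4 rises to a double bond and C4-C9 drops to a single bond. New in the product are an amide, with N2 now bonded to the methylene C9, and a trans alkene between C7 and C4, with the methoxy-substituted ring on C7; the stereocentre of the reactant is gone. Gas phase, electronic energies, barriers from the reactant at its lowest located minimum; the geometries come from B3LYP-D3(BJ)/def2-SVP. At M06-2X/def2-TZVP this step's barrier is 32.8 kcal/mol, at ωB97M-V/def2-TZVP 31.1 kcal/mol: a move by -1.7 kcal/mol. The 122 steps of its class computed alike show -2.0 kcal/mol in the median for that change, eight of ten between -3.0 kcal/mol and -1.3 kcal/mol: this step lies inside that span. The barrier at M06-2X/def2-TZVP with the class's median added came within 1.0 kcal/mol of the barrier at ωB97M-V/def2-TZVP in eight of ten or more of these steps: allow for as much on a next step of the class. For this step too the sum came within the allowance: 30.8 kcal/mol, 0.3 kcal/mol from its barrier at ωB97M-V/def2-TZVP; without the median added the miss is 1.7 kcal/mol; this step is itself among the 122 steps counted.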